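Look at the two reactants as drawn before anything else. The first, `N=[CH2:2]`, is an imine whose carbon C2 carries the hydrogen H2. The second, `C[C:3](N)=[CH2:6]`, has a carbon-carbon double bond, and its inner carbon C3 bears both a methyl group and an amino group, while C6 is the terminal methylene end. In the other labelling, `C=[C:3](C)[NH2:7]`, the amino nitrogen is N7.

What do the two channels share? In each, C3-C2 forms and C2-H2 breaks. Where do they part? In channel 2, C6-H2 forms, and a single molecule results, `[H]/N=[CH:2]/[C:3](C)(N)[CH3:6]`. In channel 1, N7-H2 forms and C3-N7 breaks, giving `[H]/N=[CH:2]/[C:3](=C)C` and ammonia. In each channel the reacting atoms make a ring of four atoms at the transition state.

What would you expect from the structures alone? The forecaster reasoned that the amino group pushes electron density onto C6 and leaves C3 as the poorer end of the double bond. It reasoned that in channel 2 the hydrogen would land on the richer carbon while C2 would attach to C3, and that nothing beyond C2-H2 and the pi bond would have to break. The forecaster thought that the nitrogen lone pair would steady positive character at C3. For channel 1 the forecaster argued that the nitrogen would be a poor acceptor for a hydrogen coming off carbon, and that an unweakened carbon-nitrogen single bond would have to be cut as well. The forecaster expected that channel 2 would have the lower barrier by a clear margin.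

A word on conventions: what follows is electronic energy at B3LYP-D3/TZVP in the gas phase wherever nothing else is named, with each barrier counted from the separate reactants, each as the data set optimised it on its own. The energies are the RGD1 data set's own, at B3LYP-D3/TZVP; the set assigned each saddle point to its reaction with a trained classifier and reports no path followed from any of them at a DFT level; bond orders and charges are ours, at B3LYP-D3(BJ)/def2-SVP on the data set's geometries. On which of the two barriers sits below the other, the blind forecast that channel 2 would have the lower barrier holds: the barrier in electronic energy at B3LYP-D3/TZVP in the gas phase (above the separate reactants, each as the data set optimised it on its own) on channel 2, 67.4 kcal/mol, is lower than that on channel 1, 75.4 kcal/mol. As for the size of the gap, the blind forecast of 12.0 kcal/mol for the gap by which channel 2 would lie below the other, both barriers taken in electronic energy at B3LYP-D3/TZVP in the gas phase (above the separate reactants, each as the data set optimised it on its own), came out 4.0 kcal/mol too large.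

Now put the two saddle points side by side; bond orders are Wiberg bond orders in the IAO basis and charges are IAO charges, at B3LYP-D3(BJ)/def2-SVP on the data set's geometries. How far have the bonds come? In channel 2, the three forming and breaking bonds have made 42% of their change in bond order on average at the transition state of channel 2, and at the transition state of channel 2, C3-C2 is further along than C2-H2. For the two bonds to hydrogen, C2-H2 and C6-H2 are about equally far along at the transition state of channel 2. In channel 1, the four forming and breaking bonds have made 54% of their change in bond order on average at the transition state of channel 1. There at the transition state of channel 1, N7-H2 is further along than C3-C2, and at the transition state of channel 1, C3-N7 is less advanced than C2-H2. Where does each saddle point sit? The transition state is central in both channels. On evenness of bond change, the synchronicity at the transition state of channel 1, 0.66, and that at the transition state of channel 2, 0.66, are about the same.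

What about the migrating hydrogen? The calculation assigns 0.14 e on H2 at the transition state of channel 2 and -0.25 e on C6. Its counterpart has 0.29 e on H2 at the transition state of channel 1 and -0.34 e on N7.

And the product sides? The reaction energy in electronic energy at B3LYP-D3/TZVP in the gas phase (between the molecules of the two sides, each as the data set optimised it on its own) on channel 1, -8.8 kcal/mol, is higher than that on channel 2, -21.8 kcal/mol.

What can you say of the outcome? No winner is named among these channels: the data set holds further channels from this reactant that are not told here. For the two told, the barrier in electronic energy at B3LYP-D3/TZVP in the gas phase (above the separate reactants, each as the data set optimised it on its own) of channel 2 lies 8.0 kcal/mol below that of channel 1.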